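Bonds to make and break, read off `Fc1c(F)c(F)c([CH2:8][C:6]Cl)c(F)c1F`: H8-C6 forms and H8-C8 breaks. C8-C6 rises to a double bond. H8 is one of the two hydrogens on C8, and it moves to the neighbouring atom C6.

Atom by atom, for rereading later. In the reactant, C8 carries the ring, C6 and two hydrogens. C6 as drawn has two bonds, one to C8 and one to chlorine. On the product side, C8 and C6 each hold one hydrogen, the ring is still on C8 and the chlorine is still on C6. The ring with its five fluorines looks identical on both sides of the arrow. The carbon skeleton stays as it is: no carbon-carbon bond forms or breaks, and H8 is the one atom that changes its partner.

Now the fork. Both paths leave from one reactant, `Fc1c(F)c(F)c(C[C]Cl)c(F)c1F`, and as drawn they share this list of bonds. Bond labels alone therefore tell the paths nothing apart, and they go by the names of their products. The E-alkene path is `Fc1c(F)c(F)c([CH2:8][C:6]Cl)c(F)c1F>>Fc1c(F)c(F)c(/[CH:8]=[CH:6]/Cl)c(F)c1F`. The Z-alkene path is `Fc1c(F)c(F)c([CH2:8][C:6][Cl:5])c(F)c1F>>Fc1c(F)c(F)c(/[CH:8]=[CH:6]\[Cl:5])c(F)c1F`. In the E-alkene, the ring on C8 and the chlorine on C6 stand on opposite sides of the new double bond. In the Z-alkene, they stand on one side of it. The two products have identical atoms and identical connections, and they differ in that arrangement alone.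

Open points to settle, in this sequence. Where does the transition state of each path stand between reactant and product? How high is each barrier above the shared reactant? Does the bond change at the two saddle points differ between the paths? And how do the two products compare in energy?

Transition states next, and a definition to keep in mind for them: by bond order is meant the Wiberg bond order in the IAO basis, at B3LYP-D3(BJ)/def2-SVP. For their place on the reaction coordinate, the calculation has this: the transition state is central in both paths.

Now the heights. The convention for every energy in these notes: the level is ωB97M-V/def2-TZVP//B3LYP-D3(BJ)/def2-SVP in the gas phase and the energies are given in electronic energy, unless something else is named; a barrier is counted from the reactant at its lowest located minimum. Setting the two saddle points side by side, going from the Z-alkene path to the E-alkene path raises the barrier in electronic energy above the reactant at its lowest located minimum at ωB97M-V/def2-TZVP//B3LYP-D3(BJ)/def2-SVP in the gas phase by 1.5 kcal/mol, from 13.0 kcal/mol to 14.5 kcal/mol. With both barriers in view, the Z-alkene path is favoured over the E-alkene path, of the paths computed.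

What sets the two transition states apart? The place to look is the pair of bonds that carry H8 across, H8-C6 and H8-C8, on each path. For these bonds at the saddle points, the two paths are about the same in the mean share of their change in bond order that the two forming and breaking bonds have made, the share of its change in bond order that H8-C6 has made, the share of its change in bond order that H8-C8 has made and the synchronicity, all at the transition state.

Then the product side, with each alkene counted against the reactant as separate, relaxed molecules. The reaction energy in electronic energy between the separate, relaxed molecules of the two sides at ωB97M-V/def2-TZVP//B3LYP-D3(BJ)/def2-SVP in the gas phase on the E-alkene path, -58.3 kcal/mol, is lower than that on the Z-alkene path, -57.2 kcal/mol.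

One more entry for the notes, the barriers at the geometry's own level, to read beside the gap given above: the barrier in electronic energy above the reactant at its lowest located minimum at B3LYP-D3(BJ)/def2-SVP in the gas phase on the E-alkene path, 15.0 kcal/mol, is higher than that on the Z-alkene path, 12.7 kcal/mol.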